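How high is the barrier of this step, and how much does that number depend on the level of theory?

Let us begin with the structures: `C=C/[CH:9]=[N+:7](/C)[O-:5].C[C:2](C=O)=[CH2:6]>>C=C[C@H:9]1[N:7](C)[O:5][C@@:2](C)(C=O)[CH2:6]1`. On the left, C9 carries a vinyl group and one hydrogen and is double-bonded to N7. N7 carries a methyl group and O5, with a formal positive charge on N7 and a formal negative charge on O5. In the partner, C6 is a methylene end, and C2 carries a methyl group and a formyl group.

The step drawn here, read from left to right, is a 1,3-dipolar cycloaddition of a nitrone to an alkene.

C9-C6 forms and O5-C2 forms. C9-N7 drops to a single bond, and C6-C2 drops to a single bond. The product holds a ring of five atoms: C9, N7, O5, C2 and C6.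

The saddle point here is exo, with the formyl C=O s-cis to the reacting C6-C2 double bond, and at that point the reacting atoms form a ring of five atoms. It and the minima on both sides were optimised at B3LYP-D3(BJ)/def2-SVP. Every other level is a single point on those geometries. So what height does each level give, what reaction energy goes with it, and how far does each barrier lie from the one at the geometry's own level?

Unless something else is named, an energy here is an electronic energy at B3LYP-D3(BJ)/def2-SVP in the gas phase and a barrier is counted from the separated molecules. The geometry's own level has a barrier that comes to 10.7 kcal/mol above the separated molecules, in electronic energy at B3LYP-D3(BJ)/def2-SVP in the gas phase. The opening single point brings a barrier that comes to 19.6 kcal/mol above the separated molecules, in electronic energy at B3LYP/6-31G(d)//B3LYP-D3(BJ)/def2-SVP in the gas phase. The second gives a barrier that comes to 14.6 kcal/mol above the separated molecules, in electronic energy at PBE0-D3(BJ)/def2-TZVP//B3LYP-D3(BJ)/def2-SVP in the gas phase. For the third, the calculation arrives at a barrier that comes to 15.8 kcal/mol above the separated molecules, in electronic energy at ωB97M-V/def2-TZVP//B3LYP-D3(BJ)/def2-SVP in the gas phase. The fourth yields a barrier that comes to 18.0 kcal/mol above the separated molecules, in electronic energy at ωB97X-D/def2-TZVP//B3LYP-D3(BJ)/def2-SVP in the gas phase.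

Now look at the two ends of the step, in the same order. The geometry's own level assigns the step a -22.5 kcal/mol reaction energy between the separate, relaxed molecules of the two sides, in electronic energy at B3LYP-D3(BJ)/def2-SVP in the gas phase. The opening single point gives a -16.6 kcal/mol reaction energy between the separate, relaxed molecules of the two sides, in electronic energy at B3LYP/6-31G(d)//B3LYP-D3(BJ)/def2-SVP in the gas phase. Next comes a -25.2 kcal/mol reaction energy between the separate, relaxed molecules of the two sides, in electronic energy at PBE0-D3(BJ)/def2-TZVP//B3LYP-D3(BJ)/def2-SVP in the gas phase. The third single point brings a -30.4 kcal/mol reaction energy between the separate, relaxed molecules of the two sides, in electronic energy at ωB97M-V/def2-TZVP//B3LYP-D3(BJ)/def2-SVP in the gas phase. The fourth has a -25.2 kcal/mol reaction energy between the separate, relaxed molecules of the two sides, in electronic energy at ωB97X-D/def2-TZVP//B3LYP-D3(BJ)/def2-SVP in the gas phase.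

That leaves the barrier shifts, again taken level by level. In electronic energy in the gas phase, the change from B3LYP-D3(BJ)/def2-SVP to B3LYP/6-31G(d)//B3LYP-D3(BJ)/def2-SVP raises the barrier, counted from the separated molecules, by 8.9 kcal/mol. For the second single point, in electronic energy in the gas phase, the change from B3LYP-D3(BJ)/def2-SVP to PBE0-D3(BJ)/def2-TZVP//B3LYP-D3(BJ)/def2-SVP raises the barrier, counted from the separated molecules, by 3.9 kcal/mol. For the third, in electronic energy in the gas phase, the change from B3LYP-D3(BJ)/def2-SVP to ωB97M-V/def2-TZVP//B3LYP-D3(BJ)/def2-SVP raises the barrier, counted from the separated molecules, by 5.1 kcal/mol. For the fourth, in electronic energy in the gas phase, the change from B3LYP-D3(BJ)/def2-SVP to ωB97X-D/def2-TZVP//B3LYP-D3(BJ)/def2-SVP raises the barrier, counted from the separated molecules, by 7.3 kcal/mol.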